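`CN1[CH2:7][C:3](Br)=[C:2](C)[CH2:9]1>>Cn1[cH:7][c:3](Br)[c:2](C)[cH:9]1.[H][H]`

`CN1[CH2:7][C:3](c2ccc([N+](=O)[O-])cc2)=[C:2](C)[CH2:9]1>>Cn1[cH:7][c:3](-c2ccc([N+](=O)[O-])cc2)[c:2](C)[cH:9]1.[H][H]`

As drawn, from left to right, either reaction is a loss of dihydrogen from a five-membered ring (a 1,4-elimination across the ring).

Both reactions start from the same ring: four carbons and one nitrogen, with a methyl group on the nitrogen. Going round from the nitrogen, the ring atoms are C7, C3, C2 and C9, and C9 closes back onto the nitrogen. C7 and C9 are the two methylene carbons on either side of the nitrogen. C3 and C2 share the ring's one double bond, and C2 carries a methyl group.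

The bond changes are the same in the bromo member and the 4-nitrophenyl member. The bonds H7-C7 and C9-H9 break, and H7-H9 forms. C7-C3 and C2-C9 each rise to a double bond, while C3-C2 drops to a single bond.

The one change between the two starting materials is the group on C3. The bromo member has a bromine atom there. The 4-nitrophenyl member has a benzene ring there, with a nitro group para to its bond to C3. C3 holds no hydrogen and keeps its bond to this group from start to finish. C3 is bonded directly to C7, so the group stands next to a carbon that gives up a hydrogen, and C2 lies between C3 and C9.

Each member gives dihydrogen and a pyrrole. The pyrrole keeps both methyl groups and the group on C3, with one hydrogen left on each of C7 and C9.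

The two barriers have one kind of zero: the reactant at its lowest located minimum; no lower barrier is named where the two lie within 1.0 kcal/mol; the level and the medium stay the same throughout: B3LYP-D3(BJ)/def2-SVP, in the gas phase; no structure is optimised anew for the other kind of energy: geometries and harmonic frequencies are those of B3LYP-D3(BJ)/def2-SVP; a free energy here means 298.15 K and an ideal gas at 1 atm for every molecule.

The bromo member comes to a barrier of 47.5 kcal/mol in electronic energy, the 4-nitrophenyl member to one of 45.3 kcal/mol; the 4-nitrophenyl member's is the lower by 2.2 kcal/mol.

In free energy the barrier is 43.3 kcal/mol for the bromo member and 41.2 kcal/mol for the 4-nitrophenyl member: the 4-nitrophenyl member has the lower one, by 2.1 kcal/mol.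

With the change of the kind of energy the bromo member's barrier moves by -4.2 kcal/mol and the 4-nitrophenyl member's by -4.1 kcal/mol: the gap (the 4-nitrophenyl member's barrier less the bromo member's) goes from -2.2 kcal/mol to -2.1 kcal/mol and so moves by 0.1 kcal/mol.

For the 213 pairs counted in this class, which 178 reactions make up, 4.1 kcal/mol is the median size of a barrier's move and 0.3 kcal/mol that of a gap's; eight of ten gaps move by 0.6 kcal/mol or less; the order that is called in electronic energy, in 60 pairs, stands in free energy in 41, is turned round in none and is too close to call in 19; this pair is among those counted.

Turning to a further pair of the class, the estimate of the gap in free energy is the gap in electronic energy, to within 0.6 kcal/mol in eight cases of ten; against a gap's 0.3 kcal/mol, a barrier's own median move is 4.1 kcal/mol: twice as much or more; the 0.6 kcal/mol comes from the spread of the gaps' moves and holds nothing of the error of the harmonic treatment.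

For this pair the gap's move is 0.1 kcal/mol: within the 0.6 kcal/mol of eight in ten; the order of the two holds, with the 4-nitrophenyl member the lower in electronic energy as in free energy.

How often such an estimate holds was counted on some computed cases of the class; for further cases it may hold less often.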